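`CC(=O)O[C@@H]1C[C@@:2]2(C)[N:1]=[CH:7][C@@H:9]1[N:4]=[N:5]2>>CC(=O)O[C@@H]1C[C:2](C)=[N:1][CH:7]=[CH:9]1.[N:4]#[N:5]`

`C[C@@:2]12CC[C@@H:9]([CH:7]=[N:1]1)[N:4]=[N:5]2>>C[C:2]1=[N:1][CH:7]=[CH:9]CC1.[N:4]#[N:5]`

One class holds both reactions shown: taken from left to right as drawn, either one is a retro-Diels-Alder loss of dinitrogen from the bridged adduct of an azine and an alkene or allene.

The acetoxy member and the hydrogen member share the same kind of bridged core on the left-hand side. C2, which carries a methyl group, and C9 are the two bridgeheads, and three two-atom bridges link them. One bridge is N1 and C7, joined by a double bond; another is N4 and N5, also joined by a double bond; the third is two carbons. On the right-hand side of each reaction stand two molecules: dinitrogen, made of N4 and N5, and a six-membered ring with N1 as its one nitrogen. Two bonds are gone: C2-N5 and N4-C9. N4-N5 rises to a triple bond. C2-N1 rises to a double bond, C9-C7 rises to a double bond, and C7-N1 drops to a single bond. The one group changed sits on the two-carbon bridge, where a methylene carbon is bonded to C2 and a second carbon to C9. In the acetoxy member that second carbon bears the acetoxy group, attached through oxygen; in the hydrogen member a hydrogen stands in its place. The group's carbon is next to C9 and two bonds from C2 on the left-hand side. On the right-hand side it is a ring carbon, bonded to C9 of the new C9-C7 double bond.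

Which member has the lower, that is the more negative, reaction energy is said only for differences above 1.0 kcal/mol; the level B3LYP-D3(BJ)/def2-SVP and electronic energy are common to the four reaction energies; the four numbers rest on the structures optimised in the gas phase; right-hand side less left-hand side, taken between the separate, relaxed molecules of the two sides: that is either member's reaction energy.

In the gas phase, -33.1 kcal/mol is computed as the reaction energy of the acetoxy member, -31.6 kcal/mol as that of the hydrogen member: the acetoxy member is lower in reaction energy by 1.5 kcal/mol.

In a conductor-like polarizable continuum model of toluene the reaction energy of the acetoxy member is -32.2 kcal/mol and that of the hydrogen member -30.1 kcal/mol: a difference of 2.1 kcal/mol, and the acetoxy member lies lower.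

Run the hydrogen member's reaction forwards and the acetoxy member's backwards, on paper: the energy of that exchange is the hydrogen member's reaction energy less the acetoxy member's.

The shifts from the gas phase to the conductor-like model of toluene are +0.9 kcal/mol (the acetoxy member) and +1.5 kcal/mol (the hydrogen member); with its sign, the difference is +1.5 kcal/mol before and +2.1 kcal/mol after the change, 0.6 kcal/mol apart.

For this class the count runs over 416 pairs, which draw on 385 reactions: by size, reaction energies shift by 1.3 kcal/mol in the median and differences change by 0.2 kcal/mol; eight in ten differences change by no more than 0.4 kcal/mol; a lower member can be named in the gas phase in 191 pairs: in the conductor-like model of toluene the same member is lower in 179, the other in none, and the call is too close in 12; this pair is one of the pairs counted for the class.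

Looking ahead to the next pair of this class, the difference in the gas phase is kept as the estimate in the conductor-like model of toluene, with 0.4 kcal/mol either way covering eight cases out of ten; the lower member stays the lower in 179 of 191 pairs that can be ranked; for a single reaction energy the median shift is 1.3 kcal/mol: at least twice a difference's 0.2 kcal/mol; what is measured is the change of medium, not the error of the continuum model.

The rule, applied to this pair, misses by 0.6 kcal/mol, outside the 0.4 kcal/mol allowed; in the gas phase as in the conductor-like model of toluene, the lower reaction energy belongs to the acetoxy member.

How often such an estimate holds was counted on some computed cases of the class; for further cases it may hold less often.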